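`CC[C:4]#[N+:9][O-:6].COC[C:8]#[CH:5]>>CC[c:4]1[n:9][o:6][cH:5][c:8]1COC`

`CC[C:4]#[N+:9][O-:6].C1CC1[C:8]#[CH:5]>>CC[c:4]1[n:9][o:6][cH:5][c:8]1C1CC1`

As drawn, from left to right, either reaction is a 1,3-dipolar cycloaddition of a nitrile oxide to an alkyne.

Both the methoxymethyl member and the cyclopropyl member start from the same nitrile oxide: a C4, N9, O6 unit with an ethyl group on C4, a formal plus charge on N9 and a formal minus charge on O6. Its partner in each case is a terminal alkyne, with C5 at the open end carrying one hydrogen and C8 at the inner end carrying the substituent. In both reactions two new bonds form: C4-C8 joins the carbon of the nitrile oxide to the inner alkyne carbon, and O6-C5 joins its oxygen to the terminal alkyne carbon. No bond is drawn as breaking outright. The C4-N9 triple bond drops to a double bond in the ring, and the C8-C5 triple bond drops to a double bond as well. The one thing changed is the group on C8. In the methoxymethyl member it is a methylene carrying a methoxy group; in the cyclopropyl member it is a three-membered carbon ring, attached through one of its ring carbons. Either way, the group sits directly on C8, an atom that gains a bond. The products are isoxazoles: five-membered rings of C4, N9, O6, C5 and C8, with the ethyl group on C4, a hydrogen on C5, and the varied group on C8.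

The two barriers have the same kind of zero: the separated molecules; no structure is optimised anew in the solvent model: the geometries are the gas-phase ones; a gap is called only where it is larger than 1.0 kcal/mol; the numbers compared are electronic energies at B3LYP-D3(BJ)/def2-SVP.

In the gas phase the barrier is 8.4 kcal/mol for the methoxymethyl member and 12.2 kcal/mol for the cyclopropyl member; the methoxymethyl member's is the lower by 3.8 kcal/mol.

The methoxymethyl member's barrier stands at 10.3 kcal/mol and the cyclopropyl member's at 13.4 kcal/mol in a conductor-like polarizable continuum model of toluene: the two lie 3.1 kcal/mol apart, and the methoxymethyl member has the lower barrier.

Set against the gas phase, the conductor-like model of toluene moves the methoxymethyl member's barrier by +1.9 kcal/mol and the cyclopropyl member's by +1.2 kcal/mol; the gap between the two, counted as the cyclopropyl member's barrier less the methoxymethyl member's, changes from +3.8 kcal/mol to +3.1 kcal/mol, by 0.7 kcal/mol.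

With 342 pairs of 234 reactions of this class counted, a single barrier moves by a median of 1.1 kcal/mol, the gap of a pair by a median of 0.2 kcal/mol, signs left aside; eight of ten gaps stay within 0.5 kcal/mol; 180 of the pairs have a gap that is called in the gas phase: in the conductor-like model of toluene the order is kept in 162 of these, turned round in none and too close to call in 18; this pair is among those counted.

For a further pair of this class, carry the gap over from the gas phase to the conductor-like model of toluene unchanged and allow 0.5 kcal/mol, which covers eight cases of ten; the barriers themselves move at least twice as far: 1.1 kcal/mol in the median against 0.2 kcal/mol; none of these numbers says how accurate the continuum model is.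

This pair's gap moves by 0.7 kcal/mol, beyond the allowance of 0.5 kcal/mol; the order of the two holds, with the methoxymethyl member the lower in the gas phase as in the conductor-like model of toluene.

How often such an estimate holds was counted on some computed cases of the class; for further cases it may hold less often.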